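`O=S(N[CH2:7][CH:6]1[CH2:8][CH2:3][N:2]([CH2:4]C#C)[CH2:5][CH2:1]1)(c1cc2c(cccc2)cc1)=O`

We begin at the ring that moves, C5-C1-C6-C8-C3-N2, with N2 bonded back to C5: `O=S(N[CH2:7][CH:6]1[CH2:8][CH2:3][N:2]([CH2:4]C#C)[CH2:5][CH2:1]1)(c1cc2c(cccc2)cc1)=O`. The motion is a piperidine ring moving out of its chair. C6 carries C7, which runs on through a sulfonamide nitrogen to a naphthalene, and N2, across the ring from C6, carries the propargyl arm through C4. The chair is the one in which C7 on C6 is axial and C4 on N2 is equatorial. The path starts from this chair, which need not be the lower one. From the chair the ring goes over to a boat-like form.

The forecaster started from plain cyclohexane and judged that swapping a ring carbon for N2 changed little, its shorter bonds and missing axial hydrogen softening the torsions just enough to trim the barrier. The axial side chain at C6 then looked like a burden on the start, its gauche contacts with hydrogens across the ring lifting that chair. Leaving the chair seemed to relieve much of this strain, as C7 could swing to a pseudo-equatorial position, and that lowered both the barrier and the end energy relative to the start. The propargyl arm on N2 was taken for a spectator, staying roughly equatorial at little cost. The decisive feature, in the forecaster's view, was the sulfonamide hydrogen: with C6 and N2 as bow and stern of the boat-like form, the side chain could lean over the ring and give the nitrogen lone pair a bent but real hydrogen bond, stabilising the end further. The naphthyl group was judged too far away to matter beyond some dispersion contact in the start. With those reasons in hand, the forecaster committed to a figure for the barrier and another for the end form.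

Now we turn to the calculation. The coordinates and energies stem from a neural network potential named OrbMol v2. We read the geometry first. At the transition state the total pucker of the ring comes to 0.56 Å; it is 0.57 Å in the chair and 0.72 Å in the boat-like form. The total of the bond angles around N2 is about 335° in the chair, 348° at the saddle point and about 345° in the boat-like form. The potential aims to copy ωB97M-V in def2-TZVPD. Now we go to the energies. The zero is the starting minimum, in gas-phase electronic energy. The path from the chair crosses an 11.9 kcal/mol barrier. The barrier is that of a single initial conformer. For the barrier the forecast stood at 9.0 kcal/mol, 2.9 kcal/mol too low. The second minimum sits 8.2 kcal/mol above the first. The forecast of 3.0 kcal/mol for end minus start came out 5.2 kcal/mol too low. The ring then faces a barrier of 3.7 kcal/mol for the way back. The other chair lies beyond this step and was not computed.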